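`c1ccc([C:1]#[N+:8][CH2-:7])cc1.Fc1cc(F)cc([C:6]#[CH:2])c1`

Groups on or next to the reacting atoms, read straight off the drawing: a phenyl group on C1 and a difluorophenyl group on C6, in `c1ccc([C:1]#[N+:8][CH2-:7])cc1.Fc1cc(F)cc([C:6]#[CH:2])c1>>Fc1cc(F)cc([C:6]2=[CH:2][CH2:7][N:8]=[C:1]2c2ccccc2)c1`. The step drawn here, read from left to right, is a 1,3-dipolar cycloaddition of a nitrile ylide to an alkyne.

The ylide is `[CH2-:7][N+:8]#[C:1]c1ccccc1`. Its three-atom chain runs C1, N8, C7. C1 is the carbon that carries the phenyl group, and a triple bond joins it to N8. N8 bears the formal positive charge and has no substituent of its own. C7 is the methylene end: it bears the formal negative charge and two hydrogens. So one end of the chain carries an aryl group and the other end carries hydrogens alone.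

The alkyne is `[CH:2]#[C:6]c1cc(F)cc(F)c1`. C6 is the internal alkyne carbon, and it carries the ring with fluorine at both meta positions. C2 is the terminal alkyne carbon, with one hydrogen, and its neighbour across the triple bond is C6. Each fluorine stands on a ring carbon, two ring atoms away from the carbon attached to C6.

Now the bonds. Two bonds form. C1-C6 is a new bond between the phenyl-bearing carbon of the ylide and the aryl-bearing carbon of the alkyne. C7-C2 is a new bond between the methylene end and the terminal alkyne carbon. So the two aryl-bearing carbons end up joined to each other, and so do the two carbons that carry hydrogens alone. The drawing marks no bond as breaking. C6-C2 is drawn as a triple bond in the alkyne and as a double bond in the product. C7-N8 is a single bond as drawn in the ylide and in the product.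

The product is `Fc1cc(F)cc([C:6]2=[CH:2][CH2:7][N:8]=[C:1]2c2ccccc2)c1`. It has a five-membered ring that runs C1, C6, C2, C7, N8 and back to C1. A double bond now joins C1 to N8, the phenyl group is still on C1, and the difluorophenyl group is still on C6. C2 keeps its hydrogen, C7 keeps its two, and the product carries no formal charges.

Energies are electronic, at B3LYP-D3(BJ)/def2-SVP in the gas phase, counted from the complex of the two partners; how far a bond has come means the share made of its change in Wiberg bond order between the path's two ends. The barrier comes to 11.2 kcal/mol, the reaction energy to -81.8 kcal/mol. The saddle point has C1-C6 at 2.67 Å (bond order 0.11) and C7-C2 at 2.34 Å (bond order 0.27). There the two forming bonds have come 18% of their way on the mean; in its class, 207 steps computed alike, the median is 19% and eight of ten lie between 16% and 20%: this step lies inside that span. Of these steps the half with a reaction energy of -86.8 kcal/mol or under has its saddle points at a median of 18%, the other half at 19%: within a point of each other: in this class the two halves do not part; this step is of the less downhill half. Three classes computed alike, in the order of their median reaction energies, each with that median and with the median of how far the bonds have come at its saddle points: this step's own class, 207 steps: -86.8 kcal/mol, 19%; 72 steps of the kind a 1,3-dipolar cycloaddition of a nitrile oxide to a carbonyl group: -27.9 kcal/mol, 30%; 220 steps of the kind an ester pyrolysis (syn elimination of an acid from a carboxylic or carbonic ester): +8.8 kcal/mol, 53%. In this step's class the bonds have come within 3 points of the class's median in eight of ten or more of the steps: so much to allow for on a next step of the class.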